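`COC(=O)Oc1ccc([C:9]#[N+:8][S-:5])cc1.[CH:6]#[CH:2]`

You have two bonds to make here, C9-C6 and S5-C2, and two drawn triple bonds to rework, C9-N8 and C6-C2, all of them in this reaction: `COC(=O)Oc1ccc([C:9]#[N+:8][S-:5])cc1.[CH:6]#[CH:2]>>COC(=O)Oc1ccc(-[c:9]2[n:8][s:5][cH:2][cH:6]2)cc1`. The step drawn here, read from left to right, is a 1,3-dipolar cycloaddition of a nitrile sulfide to an alkyne.

What are the two molecules? On the left you have a benzene ring with two groups para to each other. One is a methyl carbonate group: an oxygen on the ring carries a carbonyl carbon, and that carbon also carries a methoxy group. The other is a chain of three atoms, C9, N8 and S5, with C9 bonded to the benzene ring. C9 is joined to N8 by a triple bond, N8 carries a formal positive charge, and S5, at the end of the chain, carries a formal negative charge. The partner is acetylene: C6 and C2 are joined by a triple bond, and each of them bears one hydrogen and nothing else.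

Which atom meets which? C9, the carbon end of the chain, bonds to C6, and S5, the sulfur end, bonds to C2. And what is broken? As drawn, no pair of atoms comes apart: C9 and N8 stay joined, as do C6 and C2, and N8 and S5.

What is new on the right? A five-membered ring of C9, N8, S5, C2 and C6, with both formal charges gone. C9 bears the benzene ring, S5 is bonded to N8 and C2, and C6 and C2 each keep their hydrogen.

The geometries come from B3LYP-D3(BJ)/def2-SVP; the barriers, electronic energies in the gas phase, count from the separated molecules. From B3LYP-D3(BJ)/def2-SVP to ωB97M-V/def2-TZVP this step's barrier goes from 6.5 kcal/mol to 10.2 kcal/mol: by +3.7 kcal/mol. That move has a median of +3.9 kcal/mol in its class (298 steps computed alike) and runs from +3.2 kcal/mol to +5.3 kcal/mol in eight of ten: this step lies inside that span. A next step of this class computed alike: its barrier at B3LYP-D3(BJ)/def2-SVP plus the class's median, give or take 1.4 kcal/mol, is what to expect at ωB97M-V/def2-TZVP: it held in eight of ten or more of these steps. For this step too the sum came within the allowance: 10.4 kcal/mol, 0.2 kcal/mol from its barrier at ωB97M-V/def2-TZVP.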